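`C[c:6]1[c:1](O)o[cH:2][cH:9]1`

Which bonds have to be made, and which have to change in order, between C1, C2, C6 and C9 in `C[c:6]1[c:1](O)o[cH:2][cH:9]1>>C[C:6]1=[CH:9][C@@H:2]2O[C@@:1]21O`? In this step a carbon-carbon bond forms, an aromatic carbon-carbon bond becomes a double bond, two aromatic carbon-carbon bonds become single bonds and two aromatic carbon-oxygen bonds become single bonds; the steps of its class, steps that start from one molecule, taken from a public data set and computed anew, all share this pattern of bonds between the same elements. The class takes in which changing bonds share an atom and leaves out all else in a structure; in size the members go up to 10 non-hydrogen atoms.

The reactant is one neutral molecule, a furan ring of five atoms, running from the ring oxygen through C1, C6, C9 and C2 and back to the oxygen. C1 bears a hydroxy group, C6 bears a methyl group, and C9 and C2 bear one hydrogen each. C1 and C2 are both bonded to the ring oxygen, and the reactant has no bond between them. C1-C2 forms across the ring. C1-C6 drops to a single bond, C2-C9 drops to a single bond, and C6-C9 rises to a double bond. The product is an isomer of the reactant, a bicyclic molecule in which two rings share the new C1-C2 bond: a three-membered ring of C1, C2 and the oxygen, and a four-membered carbon ring of C1, C6, C9 and C2. C1 now bears the hydroxy group, the ring oxygen, C2 and C6, and C2 bears its hydrogen, the ring oxygen, C1 and C9. Both are stereocentres as drawn, and the reactant has none.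

Both barriers count from the minimum at the reactant end of the path, at B3LYP-D3(BJ)/def2-SVP, with geometries and harmonic frequencies of that level, as an ideal gas at 298.15 K and 1 atm; in this class one molecule passes through the saddle point. The Gibbs free energy of activation is the electronic barrier plus the changes in zero-point energy and thermal enthalpy, plus the entropy term, which is minus the temperature times the change in entropy. A correction of -2.7 kcal/mol leads from this step's barrier of 94.3 kcal/mol in electronic energy to 91.6 kcal/mol in free energy. -2.7 kcal/mol is the median correction over 57 of the class's steps, and -3.5 kcal/mol to -1.8 kcal/mol holds four in five of them; the step told here lies inside that range. Taking 2.7 kcal/mol off the electronic barrier of each of these steps gave the one in free energy to within 0.9 kcal/mol in at least four cases in five: the margin to keep. On this step the rule predicts 91.6 kcal/mol, the calculation finds 91.6 kcal/mol, 0.0 kcal/mol away, inside the margin.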